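The forecaster could see the two drawn molecules, the product, and the list of bonds that change. It could see no energy, no length and no bond order from the calculation. The whole reaction is `N#C[C:9]1=[CH:3]CC[CH:7]=[CH:5]1.O=C[CH:8]=[CH2:1]>>N#C[C:9]1=[CH:5][C@H:7]2CC[C@@H:3]1[CH2:1][C@H:8]2C=O`, and partner A is `N#C[C:9]1=[CH:3]CC[CH:7]=[CH:5]1`, which bears C3, C5, C7 and C9, and partner B is `[CH2:1]=[CH:8]C=O`, which bears C1 and C8.

What do the drawings alone say? Partner A is a six-membered ring in which C3, C9, C5 and C7 make up a chain of two double bonds, and C9 bears the cyano group. Partner B has a carbon-carbon double bond with the aldehyde group on C8, while C1 is its methylene end. C3-C1 forms and C7-C8 forms, so a bicyclic product results. In the product C1-C8, C3-C9 and C5-C7 have become single bonds, and the remaining double bond of the ring lies between C9 and C5.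

How high should the barrier be? The forecaster reasoned that the ring keeps the four carbons of the diene ready for reaction, so that no turning about a bond would have to be paid for. It also thought that the ring keeps the two ends apart, and that building the bicyclic frame would cost energy. The forecaster argued that the cyano group and the aldehyde group both pull electrons away, so that neither molecule would be a good donor toward the other. The barrier was therefore expected to lie above that of an unsubstituted diene with the same enal.

Which bond should be closer to made? The forecaster thought that the methylene end has the greater frontier coefficient and would bond to the ring carbon next to the cyano-bearing one at a short distance. The other new bond was expected to stay longer, since the forecaster assumed a smaller coefficient at the carbon with the aldehyde group. With both distances still long, the forecaster concluded that the saddle point would come early on the path.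

Now the geometry of the saddle point. The reacting atoms form a ring of six atoms there, in the endo arrangement with partner B s-cis. The optimised structure has C3-C1 at 2.06 Å at the transition state. The forecast of 2.15 Å for C3-C1 was 0.09 Å too long, which counts as a hit.

The second new bond is next, and the same structure shows C7-C8 at 2.61 Å. On this distance, the forecast of 2.45 Å for C7-C8 was 0.16 Å too short.

How far have the bonds come? A word on the measure is needed: by bond order is meant the Wiberg bond order in the IAO basis, by charge the IAO charge, at B3LYP-D3(BJ)/def2-SVP. By that measure C3-C1 has made 46% of its change in bond order at the transition state, and C7-C8 has made 20% of its change in bond order. For the pair as a whole, the two forming bonds have made 33% of their change in bond order on average. As to the place of the saddle point on the path, the blind forecast that the transition state would be early holds: this is an early transition state.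

What does it cost to get there? The convention comes before the number: barriers are counted from the separated molecules; unless something else is named they are given in electronic energy, in the gas phase, at ωB97M-V/def2-TZVP//B3LYP-D3(BJ)/def2-SVP. A split of the energy is available at the level of the geometry, where the 18.1 kcal/mol of electronic energy to distort partner A, the 9.8 kcal/mol of electronic energy to distort partner B and the electronic interaction energy of -18.5 kcal/mol between them add up to the barrier of 9.4 kcal/mol in electronic energy above the separated molecules at B3LYP-D3(BJ)/def2-SVP in the gas phase. With the energy refined, the calculation finds a 17.5 kcal/mol barrier in electronic energy above the separated molecules at ωB97M-V/def2-TZVP//B3LYP-D3(BJ)/def2-SVP in the gas phase. Set against this value, the blind forecast of 21.0 kcal/mol for the barrier in electronic energy above the separated molecules at ωB97M-V/def2-TZVP//B3LYP-D3(BJ)/def2-SVP in the gas phase was 3.5 kcal/mol too high.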